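Question: for the addition of `[NH2:8][CH:7]=O` across the carbon-oxygen double bond of `N=[C:4]=[O:2]` to give `[H]/N=C(\N)OC=O`, follow the bond changes along the path and state how high the barrier is.

The bonds change within a ring of four atoms: C4, O2, C7 and N8. The labelled reaction is `N=[C:4]=[O:2].O=[CH:7][NH2:8]>>[H]/N=[C:4](/[O:2][CH:7]=O)[NH2:8]`. C4 and O2 are the carbon and the oxygen of the first partner, joined by a double bond as drawn. C7 and N8 are the formyl carbon and the amino nitrogen of the second partner, joined by a single bond. In the product the amino group stands on C4, and the formyl group stands on O2. Three changes can be read off the drawn structures. C4-N8 forms. C7-O2 forms. N8-C7 breaks. The link between C4 and O2 is drawn double on the reactant side and single on the product side. The imine nitrogen on C4 and the carbonyl oxygen on C7 keep their neighbours throughout.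

Three questions are open. Where on the path does the transition state lie? Which of the two new bonds has come further there? How high is the climb?

Two conventions are needed to follow the path. For the bonds, by bond order is meant the Wiberg bond order in the IAO basis. For the energies, barriers are counted from the complex of the two partners; unless something else is named they are given in electronic energy, in the gas phase, at B3LYP-D3(BJ)/def2-SVP.

The place to look on the way up is the nitrogen N8, which is held by C7 and faces C4 across the ring. The calculation finds that at 26% of the stretch of the path in which the bonds change the electronic energy at B3LYP-D3(BJ)/def2-SVP in the gas phase is 42.0 kcal/mol above the complex of the two partners, with C4-N8 at 1.78 Å (bond order 0.47), C7-O2 at 2.07 Å (0.15), N8-C7 at 1.51 Å (0.87).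

Next comes the saddle point itself. According to the calculation, the transition state lies at 39% of the stretch of the path in which the bonds change. As for the two new bonds, C4-N8 is further along than C7-O2 at the transition state. For the position of the saddle point, judged by how far the bond changes have come, the transition state is central. On the course as a whole, the calculation finds that the path runs in two stages through a single transition state, with no minimum between them.

Beyond the saddle point the thing to look at is the formyl carbon C7, which passes from N8 to O2. The calculation finds that at 75% of the stretch of the path in which the bonds change the electronic energy at B3LYP-D3(BJ)/def2-SVP in the gas phase is 24.6 kcal/mol above the complex of the two partners, with C4-N8 at 1.42 Å (bond order 1.05), C7-O2 at 1.41 Å (0.91), N8-C7 at 2.30 Å (0.07).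

What remains is the height of the climb. For the path's own level the calculation gives a barrier of 48.2 kcal/mol in electronic energy above the complex of the two partners at B3LYP-D3(BJ)/def2-SVP in the gas phase. On the same geometries, the second level gives a barrier of 47.1 kcal/mol in electronic energy above the complex of the two partners at ωB97M-V/def2-TZVP//B3LYP-D3(BJ)/def2-SVP in the gas phase.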